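The question: how does the ring in `CCC[C@@:1]1(CC)[CH2:3][C:6](=O)[O:2]1>>CCC[C:1](CC)=[CH2:3].O=[C:6]=[O:2]` come apart, bond by bond, and how high is the barrier of that step?

Start at the reacting atoms. C1 carries a propyl group and an ethyl group, and it is bonded to the ring oxygen O2 and to the methylene carbon C3. C3 bears two hydrogens and is bonded to C1 and C6. C6 is a carbonyl carbon, bonded to C3, to O2 and to a carbonyl oxygen outside the ring. The reactant `CCC[C@@]1(CC)CC(=O)O1` holds a four-membered ring. On the right of the arrow stand the alkene `C=C(CC)CCC` and `O=C=O`.

The step drawn here, read from left to right, is a loss of carbon dioxide from a beta-lactone ([2+2] cycloreversion to an alkene).

Setting the two sides against each other gives the bonds that change. C1-O2 breaks. C3-C6 breaks. C3-C1 rises to a double bond, and O2-C6 rises to a double bond. The propyl and ethyl groups stay on C1, C3 becomes the methylene end of the alkene, and C6 leaves with its carbonyl oxygen and with O2. The stereocentre drawn at C1 is gone in the alkene.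

From the structures alone the forecaster reasoned that the step would be strongly exothermic. It concluded that the transition state should lie early on the path. The forecaster reasoned that both ring bonds would have to stretch considerably, so the top should stand away from the very start. On the order of events, stretching C1-O2 should build positive character on C1, and the two alkyl groups there would stabilise it. The forecaster thought that the departing oxygen would stay on C6 and pass its negative character into the carbonyl. Breaking C3-C6 at the start would put charge on an unsubstituted methylene and on a carbonyl carbon, and the forecaster judged that far less favourable. It concluded that C1-O2 should change before C3-C6. The forecaster pictured a single transition state with the two bonds releasing at different points, and it expected two recognisable stages along the path. The forecaster argued that the two alkyl groups on C1 should lower the barrier against an unsubstituted ring, and it settled on one estimate for the height.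

Now to the calculation. Barriers are counted from the minimum at the reactant end of the path; unless something else is named they are given in electronic energy, in the gas phase, at B3LYP-D3(BJ)/def2-SVP. By bond order is meant the Wiberg bond order in the IAO basis.

The two labels to follow along the path are C1-O2 and C3-C6, the ring bonds that break. How far have they come on the way up? 49% into the stretch of the path in which the bonds change, the electronic energy at B3LYP-D3(BJ)/def2-SVP in the gas phase stands at 32.1 kcal/mol above the minimum at the reactant end of the path; C3-C6 is 1.71 Å long (bond order 0.68), C1-O2 is 2.19 Å long (0.23).

Where does the transition state lie? The transition state lies at 54% of the stretch of the path in which the bonds change. The blind forecast that the transition state would be early does not hold: judged by how far the bond changes have come, the transition state is central.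

How high does the climb go? The calculation gives a barrier of 32.6 kcal/mol in electronic energy above the minimum at the reactant end of the path at B3LYP-D3(BJ)/def2-SVP in the gas phase. Right beside it stands a barrier of 37.4 kcal/mol in electronic energy above the minimum at the reactant end of the path at ωB97M-V/def2-TZVP//B3LYP-D3(BJ)/def2-SVP in the gas phase. Now the height. The blind forecast of 38.0 kcal/mol for the barrier in electronic energy above the minimum at the reactant end of the path at B3LYP-D3(BJ)/def2-SVP in the gas phase was 5.4 kcal/mol too high.

Do the two ring bonds change together, or one after the other? C1-O2 reaches half of its change at 37% of the stretch of the path in which the bonds change, and C3-C6 reaches half of its change at 61% of that stretch. At the transition state, C1-O2 is further along than C3-C6. The blind forecast that C1-O2 would change before C3-C6 along the path holds: along the path C1-O2 changes before C3-C6. As for the shape of the path, the forecast that the path would run in two stages does not hold: along the path the bonds change in one stage.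

What is left of the two ring bonds beyond the saddle point? 76% into the stretch of the path in which the bonds change, the electronic energy at B3LYP-D3(BJ)/def2-SVP in the gas phase stands at 23.5 kcal/mol above the minimum at the reactant end of the path; C3-C6 is 2.00 Å long (bond order 0.27), C1-O2 is 2.35 Å long (0.03). The point at 76% of that stretch is not the path's end: its energy stands 33.0 kcal/mol above the minimum at the product end of the path. The step has a -9.5 kcal/mol reaction energy in electronic energy between the minima at the two ends of the path at B3LYP-D3(BJ)/def2-SVP in the gas phase.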